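`Fc1cccc(/[CH:6]=[CH:1]\[O:5][CH2:4][CH:9]=[CH2:7])c1`

Let us start with the bonds. C6-C7 forms and O5-C4 breaks; these are the only two bonds that are made or lost outright. Look at the labelled reactant, `Fc1cccc(/[CH:6]=[CH:1]\[O:5][CH2:4][CH:9]=[CH2:7])c1`. O5 links the styryl carbon C1 to the allyl methylene C4, and C7 is the open end of the allyl group. Around those two changes the double bonds have to move. C1-O5 rises to a double bond and C4-C9 rises to a double bond. C6-C1 drops to a single bond and C9-C7 drops to a single bond. What do you get? The aldehyde `[CH2:4]=[CH:9][CH2:7][C@@H:6]([CH:1]=[O:5])c1cccc(F)c1`, with the allyl group now attached through C7 to C6, the carbon that carries the fluorophenyl ring.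

What does the saddle point look like? In the optimised structure the reacting atoms C1, O5, C4, C9, C7 and C6 form a ring of six atoms, in a boat shape.

Now you need energies, and with them a convention: the level is B3LYP-D3(BJ)/def2-SVP in the gas phase and the energies are given in electronic energy, unless something else is named; a barrier is counted from the reactant at its lowest located minimum. How high is the barrier where the geometry was found? The answer is a barrier in electronic energy above the reactant at its lowest located minimum at B3LYP-D3(BJ)/def2-SVP in the gas phase that comes to 28.9 kcal/mol. And the energy of the step as a whole? You find a reaction energy of -12.8 kcal/mol in electronic energy between the separate, relaxed molecules of the two sides at B3LYP-D3(BJ)/def2-SVP in the gas phase.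

Here is what stays open. How does the barrier read at the other levels, each taken as a single point on these structures? Begin with the dispersion term left out. That single point has a barrier in electronic energy above the reactant at its lowest located minimum at B3LYP/def2-SVP//B3LYP-D3(BJ)/def2-SVP in the gas phase that comes to 33.8 kcal/mol. As for the term itself, at B3LYP-D3(BJ)/def2-SVP, in electronic energy, the D3(BJ) dispersion term lowers the barrier, counted from the reactant at its lowest located minimum, by 4.9 kcal/mol.

Which level is next? It yields a barrier in electronic energy above the reactant at its lowest located minimum at PBE0-D3(BJ)/def2-SVP//B3LYP-D3(BJ)/def2-SVP in the gas phase that comes to 32.9 kcal/mol. Set against the geometry's own level, in electronic energy in the gas phase, the change from B3LYP-D3(BJ)/def2-SVP to PBE0-D3(BJ)/def2-SVP//B3LYP-D3(BJ)/def2-SVP raises the barrier, counted from the reactant at its lowest located minimum, by 4.0 kcal/mol.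

One level is left, and it returns a barrier in electronic energy above the reactant at its lowest located minimum at ωB97X-D/def2-SVP//B3LYP-D3(BJ)/def2-SVP in the gas phase that comes to 36.6 kcal/mol. For the shift, in electronic energy in the gas phase, the change from B3LYP-D3(BJ)/def2-SVP to ωB97X-D/def2-SVP//B3LYP-D3(BJ)/def2-SVP raises the barrier, counted from the reactant at its lowest located minimum, by 7.8 kcal/mol.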